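`CCC[C:5]#[N+:6][S-:3].FC(F)(F)[C:9]#[CH:8]>>CCC[c:5]1[n:6][s:3][cH:8][c:9]1C(F)(F)F`

`Fc1ccccc1[C:5]#[N+:6][S-:3].FC(F)(F)[C:9]#[CH:8]>>Fc1ccccc1-[c:5]1[n:6][s:3][cH:8][c:9]1C(F)(F)F`

One class holds both reactions shown: taken from left to right as drawn, either one is a 1,3-dipolar cycloaddition of a nitrile sulfide to an alkyne.

The single change between the two structures is the group on C5: a propyl group in the propyl member, a 2-fluorophenyl group in the 2-fluorophenyl member. On the left-hand side of each reaction stand two molecules. One is a nitrile sulfide, with C5 triply bonded to N6, a formal positive charge on N6 and a formal negative charge on S3. The other is an alkyne, with C9 triply bonded to C8, a trifluoromethyl group on C9 and a hydrogen on C8. The right-hand side of each reaction holds one molecule, built around a five-membered ring. That ring runs from C5 through N6, S3, C8 and C9 back to C5, and it carries no formal charge. For both members, the right-hand side has two bonds that the left-hand side lacks: C5-C9 forms and S3-C8 forms. The triple bonds between C5 and N6 and between C9 and C8 are gone, and these atom pairs stand as neighbours in the ring. The changed group is bonded to C5 on both sides: it sits on an atom whose bonds change. On the right-hand side C5 is the ring atom between N6 and C9. The propyl group joins C5 through its methylene end. The 2-fluorophenyl group joins C5 through a carbon of its phenyl ring, and its fluorine stands on the adjacent ring carbon, off the atoms whose bonds change.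

Lower means further towards the negative; at 1.0 kcal/mol or less apart, two reaction energies are too close to call; the structures of reactants and products were optimised once, at B3LYP-D3(BJ)/def2-SVP, and both levels use them; either member's reaction energy is a difference between the separate, relaxed molecules of the two sides: right-hand side less left-hand side; what is compared throughout is the electronic reaction energy in the gas phase.

At B3LYP-D3(BJ)/def2-SVP the propyl member shows a reaction energy of -88.0 kcal/mol, the 2-fluorophenyl member one of -84.1 kcal/mol: the propyl member is lower in reaction energy by 3.9 kcal/mol.

The propyl member has a reaction energy of -92.0 kcal/mol at ωB97M-V/def2-TZVP, the 2-fluorophenyl member one of -91.6 kcal/mol; the two differ by 0.4 kcal/mol: too close to call.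

Subtracting the propyl member's reaction energy from the 2-fluorophenyl member's gives the energy of a formal exchange: the 2-fluorophenyl member's reaction forwards, the propyl member's backwards.

From B3LYP-D3(BJ)/def2-SVP to ωB97M-V/def2-TZVP, -4.0 kcal/mol is the shift of the propyl member's reaction energy and -7.5 kcal/mol that of the 2-fluorophenyl member's; the difference reads +3.9 kcal/mol at B3LYP-D3(BJ)/def2-SVP and +0.4 kcal/mol at ωB97M-V/def2-TZVP and so changes by 3.5 kcal/mol.

For 434 counted pairs from 325 reactions of the class, a reaction energy shifts by 6.5 kcal/mol in the median, a difference by 0.5 kcal/mol (sizes only); eight in ten differences change by 1.1 kcal/mol at most; of 229 pairs with a lower member at B3LYP-D3(BJ)/def2-SVP, that member is still the lower at ωB97M-V/def2-TZVP in 199, the other one in 6, and the call is too close in 24; the pairs counted for the class include this pair.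

Looking ahead to the next pair of this class, take the difference at ωB97M-V/def2-TZVP to be its value at B3LYP-D3(BJ)/def2-SVP: within 1.1 kcal/mol of that value eight times out of ten; in 199 of the 229 ranked pairs the lower member stays the same; one reaction energy alone shifts by 6.5 kcal/mol in the median, at least double the 0.5 kcal/mol of a difference; the accuracy of either level is not what these counts test.

The rule, applied to this pair, misses by 3.5 kcal/mol, outside the 1.1 kcal/mol allowed; the propyl member lies lower at B3LYP-D3(BJ)/def2-SVP, while at ωB97M-V/def2-TZVP no lower member can be named.

How often such an estimate holds was counted on some computed cases of the class; for further cases it may hold less often.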